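What becomes of two molecules of a sulfur-bearing ketene when they join, and how high is the barrier on the way?

Start from the drawing, `CS[CH:7]=[C:5]=O.CS[CH:4]=[C:3]=O>>CS[C@@H:7]1[C:5](=O)[C@H:4](SC)[C:3]1=O`. The two reactants are one and the same molecule, labelled differently. In each, a carbon stands between a carbon-carbon double bond and a carbon-oxygen double bond: that carbon is C5 in one molecule and C3 in the other, and it bears the oxygen and no other group. Its neighbour, C7 in one molecule and C4 in the other, bears a single hydrogen and a methylthio group, with the sulfur bonded straight to the carbon. So every molecule brings two carbons to the reaction, one with an oxygen on it and one with a sulfur on it.

Now walk round the product. It holds a ring of four carbons, and neither sulfur nor oxygen belongs to that ring. Going round, the atoms run C7, C5, C4, C3 and then back to C7. C5 and C3 are opposite corners of the ring, and each is a ketone carbon with its oxygen still doubly bonded. C7 and C4 are the other two corners, and each carries its hydrogen and its methylthio group. Every atom of the two reactants is present in the product, and neither side bears a formal charge.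

What has to change can be read from the labels. Each sulfur-bearing carbon joins the oxygen-bearing carbon of the other molecule: C7-C3 forms, and C5-C4 forms. C7-C5 drops to a single bond, and C4-C3 drops to a single bond. Two new bonds thus close one ring from two open molecules.

How high is the pass on the way to this ring?

Energies are electronic, at B3LYP-D3(BJ)/def2-SVP; the barrier is counted from the complex of the two partners; each number in a solvent rests on single points at the gas-phase geometries and is set against the gas phase; 0.5 kcal/mol or less counts as about the same. For this ring closure the calculation finds a barrier of 17.6 kcal/mol in the gas phase. With the conductor-like model, acetonitrile lowers the barrier by 4.0 kcal/mol; toluene lowers it by 2.1 kcal/mol. With SMD, acetonitrile lowers the barrier by 4.3 kcal/mol; toluene lowers it by 2.0 kcal/mol. The conductor-like model and SMD lie within 0.5 kcal/mol of each other in the barrier, for each solvent. By charge is meant the IAO charge. The labelled atoms are C7 and C4, which bear the methylthio groups, and C5 and C3, which bear the oxygens; at them C7-C3 and C5-C4 form, and C7-C5 and C4-C3 each drop to a single bond. Signs aside, the labelled atoms bear 0.19 e less charge at the transition state than at the reactant end of the path. Of every 100 steps computed alike whose labelled atoms bear over 0.10 e less charge, signs aside, at the transition state, acetonitrile in the conductor-like model lowers the barrier in 31, leaves it about the same in 38 and raises it in 31: this step is one of the 31 with the lower barrier; in SMD acetonitrile lowers this step's barrier.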